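On seeing `Clc1ccccc1[N:8]=[N+:4]=[N-:1].c1coc([C:2]#[CH:9])n1>>Clc1ccccc1-[n:8]1[n:4][n:1][c:2](-c2ncco2)[cH:9]1`, the forecaster thought about what the groups on the alkyne and on the azide would do to the reaction.

The step drawn here, read from left to right, is a 1,3-dipolar cycloaddition of an azide to an alkyne.

Partner A is `[N-:1]=[N+:4]=[N:8]c1ccccc1Cl`, which bears N1, N4 and N8, and partner B is `[CH:9]#[C:2]c1ncco1`, which bears C2 and C9. In partner A the azide chain runs from N8 through N4 to N1, and N8 carries a benzene ring with a chlorine on the neighbouring ring carbon. In partner B the triple bond joins C2 and C9; C9 carries a hydrogen and C2 carries an oxazole ring. In the product N8-C9 and N1-C2 are new bonds, and a ring of five atoms has closed, with the chlorophenyl ring on N8 and the oxazole ring on C2.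

The forecaster reasoned that the oxazole ring would lower the empty orbital of the alkyne. It reasoned that the same ring would also polarise the triple bond. The forecaster thought that the chlorophenyl group would slightly lower the filled orbital of the azide. The forecaster expected the barrier to come out somewhat under that of the unsubstituted case. The forecaster argued that N1-C2 should run somewhat ahead because N1 would have nothing attached to slow its approach. It argued that N8-C9 should lag because N8 would bring the aryl ring with it. The forecaster expected N1-C2 to be the shorter of the two distances at the transition state. The forecaster pictured both bonds still long and the azide already bending appreciably, and it concluded that the transition state would be central.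

Now to the calculation. It locates a saddle point with a single imaginary frequency of 382i cm-1, and the path has a single stage.

How high does that saddle point stand? What follows is electronic energy at ωB97M-V/def2-TZVP on geometries from B3LYP-D3(BJ)/def2-SVP in the gas phase, with each barrier counted from the separated molecules, wherever nothing else is named. Level after level on the same structures (the saddle point and the minima on both sides, from B3LYP-D3(BJ)/def2-SVP), the barrier in electronic energy above the separated molecules in the gas phase reads 13.1 kcal/mol at B3LYP-D3(BJ)/def2-SVP, 17.1 kcal/mol at B3LYP/6-31G(d), 16.1 kcal/mol at M06-2X/6-31G(d), 15.1 kcal/mol at PBE0-D3(BJ)/def2-TZVP and 17.5 kcal/mol at ωB97M-V/def2-TZVP. The blind forecast of 24.0 kcal/mol for the barrier in electronic energy above the separated molecules at ωB97M-V/def2-TZVP//B3LYP-D3(BJ)/def2-SVP in the gas phase turned out 6.5 kcal/mol too high. Beyond the saddle point lies the product, with a reaction energy of -76.9 kcal/mol between the separate, relaxed molecules of the two sides, in electronic energy at ωB97M-V/def2-TZVP//B3LYP-D3(BJ)/def2-SVP in the gas phase.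

Where does the climb go? Each molecule has to deform to reach its saddle-point shape, and the electronic distortion energy of partner B at B3LYP-D3(BJ)/def2-SVP in the gas phase, 9.3 kcal/mol, is smaller than that of partner A, 15.5 kcal/mol. Against that cost stands an electronic interaction energy of -11.6 kcal/mol between the two distorted partners at the transition state at B3LYP-D3(BJ)/def2-SVP in the gas phase.

Now the two new bonds. The optimised structure has N8-C9 at 2.14 Å at the transition state. The forecast of 2.30 Å for N8-C9 turned out 0.16 Å too long. Across the forming ring comes N1-C2 at 2.23 Å. The forecast of 2.15 Å for N1-C2 turned out 0.08 Å too short, which counts as a hit. The guess that N1-C2 would be the shorter of the two distances, however, does not hold.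

How far have the bonds changed by then? Charges are IAO charges and bond orders are Wiberg bond orders in the IAO basis, at B3LYP-D3(BJ)/def2-SVP. The two new bonds stand with N8-C9 with a bond order of 0.29 at the transition state and N1-C2 with a bond order of 0.27. Inside the azide chain the same structure has N8-N4 with a bond order of 1.40 and N4-N1 with a bond order of 2.17, and between the alkyne carbons it has C9-C2 with a bond order of 2.46. N8-C9 stands at 23% of its change in bond order, and N1-C2 stands at 21% of its change in bond order. On average the two forming bonds stand at 22% of their change in bond order. N8-C9 and N1-C2 are about equally far along at the transition state, and along the path N8-C9 and N1-C2 change together. On the position of the saddle point along the path, the blind forecast that the transition state would be central does not hold: this is an early transition state.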